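`CO[C:7]1=[C:5](c2ccncc2)[CH2:1][N:6]=[N:2][CH2:3]1`

Start with the groups on the ring, because you can read them straight off the drawing. A methoxy group sits on C7 and a pyridyl ring sits on C5, and those two carbons share the ring's carbon-carbon double bond. Next to them stand two methylene carbons, C1 beside C5 and C3 beside C7. What joins these methylene carbons on the far side? Two nitrogens do: N6 is bonded to C1, N2 is bonded to C3, and N2 and N6 share a double bond. The ring as drawn has six members. Now put the two sides of the step next to each other: `CO[C:7]1=[C:5](c2ccncc2)[CH2:1][N:6]=[N:2][CH2:3]1>>CO[C:7]([C:5](c1ccncc1)=[CH2:1])=[CH2:3].[N:6]#[N:2]`.

The step drawn here, read from left to right, is a retro-Diels-Alder loss of dinitrogen from a 3,6-dihydropyridazine to a diene.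

Which bonds have to change? Compare the left side with the right side, atom by atom. C1-N6 breaks and C3-N2 breaks, and the two nitrogens leave as dinitrogen. C1-C5 and C7-C3 rise to double bonds, N2-N6 rises to a triple bond, and C5-C7 drops to a single bond. The methoxy group stays on C7 and the pyridyl ring stays on C5, so the diene on the right keeps both of them.

Hear first what a forecaster expected from the structures alone. The forecaster reasoned that the triple bond of dinitrogen and the conjugated diene should give the step a very large driving force. The forecaster argued that both carbon-nitrogen bonds would have to stretch considerably before the electrons could reorganize; it concluded that the transition state would be central.

What about the two breaking bonds, which are clearly in different surroundings? The forecaster reasoned that radical character would build on C1 and C3 as these bonds lengthened. It thought that the pyridyl ring on C5 should delocalize such character well, which is true for C3 but mistaken for C1, whose allyl radical would carry the pyridyl on its middle carbon; it added that the methoxy group on C7 should push electron density toward C5. The forecaster concluded that C1-N6 should lengthen ahead of C3-N2. It pictured one concerted path with a single transition state and no intermediate.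

And how high would the barrier be? The forecaster thought that the stability of dinitrogen should ease the loss, but that two sigma bonds breaking in one event should still cost energy. It guessed a figure from these two thoughts.

Now leave the forecast behind and walk the path from the reactant end. Barriers are counted from the minimum at the reactant end of the path; unless something else is named they are given in electronic energy, in the gas phase, at B3LYP-D3(BJ)/def2-SVP. By bond order is meant the Wiberg bond order in the IAO basis, by charge the IAO charge.

Is there a resting place along the way, an intermediate somewhere between the two ends? The blind forecast that the path would run in one stage holds: the path has a single stage.

So you have one climb to follow. Keep your eye on the two carbon-nitrogen bonds, the ones that are gone from the right side of the drawing. 24% into the stretch of the path in which the bonds change, the electronic energy at B3LYP-D3(BJ)/def2-SVP in the gas phase stands at 9.3 kcal/mol above the minimum at the reactant end of the path; C1-N6 is 1.69 Å long (bond order 0.72), C3-N2 is 1.88 Å long (0.60).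

Where is the top of the climb? The transition state comes at 28% of the stretch of the path in which the bonds change. The calculation finds a barrier in electronic energy above the minimum at the reactant end of the path at B3LYP-D3(BJ)/def2-SVP in the gas phase that comes to 9.5 kcal/mol. Beside it stands a barrier in electronic energy above the minimum at the reactant end of the path at ωB97M-V/def2-TZVP//B3LYP-D3(BJ)/def2-SVP in the gas phase that comes to 12.4 kcal/mol. On the height of the pass, the blind forecast of 28.0 kcal/mol for the barrier in electronic energy above the minimum at the reactant end of the path at B3LYP-D3(BJ)/def2-SVP in the gas phase lies 18.5 kcal/mol over the calculated value.

And the place of the pass along the stretch? The blind forecast that the transition state would be central does not hold: judged by how far the bond changes have come, the transition state is early.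

Do the two carbon-nitrogen bonds change one after the other, or in the same moment? Take them one at a time. C3-N2 reaches half of its change at 33% of the stretch of the path in which the bonds change, and C1-N6 reaches half of its change at 39% of that stretch. Concerning the sequence, the blind forecast that C1-N6 would change before C3-N2 along the path has the numbers leaning against it: they put C3-N2 ahead, though not by enough on every measure for a firm call.

Now go on past the top and look at the same two bonds once more, along with the energy. 77% into the stretch of the path in which the bonds change, the electronic energy at B3LYP-D3(BJ)/def2-SVP in the gas phase stands at 14.5 kcal/mol below the minimum at the reactant end of the path; C1-N6 is 2.27 Å long (bond order 0.11), C3-N2 is 2.37 Å long (0.10).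

The point at 77% of that stretch is not the path's end: its energy stands 21.3 kcal/mol above the minimum at the product end of the path. The step has a -35.8 kcal/mol reaction energy in electronic energy between the minima at the two ends of the path at B3LYP-D3(BJ)/def2-SVP in the gas phase. On the same geometries the more reliable ωB97M-V/def2-TZVP gives this step a reaction energy of -41.7 kcal/mol.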